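As drawn, the reactant `c1cncc(S[C:6]([O:3][CH2:8][CH:9]=[CH2:5])=[S:4])c1` and the product `c1cncc(S[C:6](=[O:3])[S:4][CH2:5][CH:9]=[CH2:8])c1` share one central carbon, C6, which bears O3, S4 and a further sulfur atom that links it to a pyridine ring. As drawn, from left to right, this step is a [3,3] rearrangement of an O-allylic thiono compound to the S-allylic thiolo compound, drawn as one step. In the reactant, C6 is double-bonded to S4 and single-bonded to O3, and O3 carries an allyl group through the methylene carbon C8; C9 is the methine carbon of that group, and C5 is its terminal methylene carbon. In the product, C6 is double-bonded to O3 and single-bonded to S4, and S4 carries an allyl group through C5, here a methylene carbon bearing sulfur, with C9 as its methine carbon and C8 as its terminal methylene carbon. S4-C5 is the new bond on the product side, and O3-C8 is lost. In the same step, C6-O3 rises to a double bond and S4-C6 drops to a single bond, while C8-C9 rises to a double bond and C9-C5 drops to a single bond. Counted from S4 through C6, O3, C8 and C9 to C5, the atoms that take part number six. The allyl carbons C8, C9 and C5 carry hydrogen atoms and no alkyl or aryl substituent. The sulfur atom on C6 is attached to a ring carbon separated from the ring nitrogen by one further ring carbon. Electronic energies in the gas phase are used throughout; each reaction energy is taken between the reactant and the product, each at its lowest located minimum; both levels are run on one set of geometries, from B3LYP-D3(BJ)/def2-SVP. At B3LYP-D3(BJ)/def2-SVP this step's reaction energy is -12.5 kcal/mol; at B3LYP-D3(BJ)/def2-TZVP it is -14.9 kcal/mol: a shift of -2.4 kcal/mol. Within the class, over 367 counted steps, the same change of level shifts the reaction energy by -2.3 kcal/mol in the median, by -2.7 kcal/mol to -1.8 kcal/mol in eight of ten; this step, one of those counted, lies inside that span. For a further step of this class, take 2.3 kcal/mol off its reaction energy at B3LYP-D3(BJ)/def2-SVP to estimate the one at B3LYP-D3(BJ)/def2-TZVP, usually to within 0.5 kcal/mol, that span's farthest reach from its median; such a margin covers the move from one level to the other and says nothing of the error left at the second. For this step the rule yields -12.5 kcal/mol less 2.3 kcal/mol, that is -14.8 kcal/mol; the calculation at B3LYP-D3(BJ)/def2-TZVP has -14.9 kcal/mol, 0.1 kcal/mol away, inside the margin; the rule aside, 2.4 kcal/mol separates the value at B3LYP-D3(BJ)/def2-SVP from the value at B3LYP-D3(BJ)/def2-TZVP.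

How often such an estimate holds was counted on some computed cases of the class; for further cases it may hold less often.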